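`NC(=O)c1nn(COCCO)c(-[c:9]2nn[nH:7][c:8]2-[c:10]2[c:2](C(F)(F)[F:6])ccc[cH:3]2)[n:4]1`

The walk begins at the primary amide, whose carbonyl carbon sits on a five-membered ring of three nitrogens and two carbons. One nitrogen of that ring carries a chain running through an ether oxygen and on to a terminal hydroxyl group. The ring carbon beside this nitrogen, which also neighbours N4, is bonded to C9 of a second five-membered ring, again of three nitrogens and two carbons. The neighbouring carbon of that ring, C8, is bonded to C10 of a benzene ring, and the bond C8-C10 is the moving part. The step is a turn about the single bond between two aromatic rings, through the point where they lie in one plane. Next to the axis, C2 bears a trifluoromethyl group, C3 bears a hydrogen, C9 bears an aryl ring and N7 bears a hydrogen. At the top of the barrier C9 faces C3 and N7 faces C2. A second flat form, C9 beside C2, was left out.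

The forecaster took the drawn passage as the easier of the pair, since it sets large against small: the trifluoromethyl group meets H7, while the ring on C9 meets H3. The five-membered ring splays its substituents outward, it reasoned, which relieves both contacts, and the polar hydrogen on N7 may gain slight electrostatic comfort from F6. It pictured the ring on C9 turning nearly perpendicular, or tilting to let N4 accept a weak contact from H3, while the trifluoromethyl group rotates to straddle H7 and the rings bend apart in plane. Even so, both contacts must be carried at once, so it started from the barrier of a singly hindered biaryl and added an increment for the second contact. For the starting form, it judged that the trifluoromethyl group and the neighbouring ring push the rings well out of plane. Some conjugation and the wide angles of the five-membered ring, it argued, hold the twist short of perpendicular.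

Energies are electronic, for the gas phase, and a barrier counts from the starting minimum. Trained on ωB97M-V/def2-TZVPD data, the neural network potential OrbMol v2 supplied geometries and energies; only one starting conformer was followed. The calculation gives a 6.6 kcal/mol barrier, and start and end differ by 0.9 kcal/mol and count as level. For the barrier the guess was 10.0 kcal/mol, 3.4 kcal/mol too high. At the top of the barrier the torsion angle C9-C8-C10-C2 comes to -179°. At the top of the barrier N4···H3 is down to 2.13 Å. Across the axis, H7 stands against the trifluoromethyl group. The nearest approach on that side is H7···F6 at 2.07 Å. The angle N7-C8-C10 moves from 125° through 126° at the top of the barrier to 125°. C8-C10 is 1.48 Å in the starting form, 1.49 Å at the top of the barrier and 1.48 Å in the final form. At the top of the barrier the twist of one ring against the other comes to 1°; it is about 55° in the starting form and about 55° in the final form. The guess for the twist at the start, 65°, lay about 10° too wide.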